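Two bonds have to be made in `C1CC[CH:9]=[N+:1]([O-:3])C1.C/[CH:4]=[N:7]/C>>C[C@H:4]1[C@H:9]2CCCC[N:1]2[O:3][N:7]1C`: C9-C4 and O3-N7. Neither partner loses a bond outright. C9-N1 drops to a single bond, and C4-N7 drops to a single bond. In the nitrone `[O-:3][N+:1]1=[CH:9]CCCC1`, C9 and N1 are members of a six-membered ring; N1 carries the formal positive charge and O3 the formal negative charge. In the imine `C/[CH:4]=[N:7]/C`, C4 and N7 each bear a methyl group. The product `C[C@H:4]1[C@H:9]2CCCC[N:1]2[O:3][N:7]1C` keeps the six-membered ring and gains a five-membered ring of C4, C9, N1, O3 and N7, and the two rings share C9-N1. As drawn, from left to right, this step is a 1,3-dipolar cycloaddition of a nitrone to an imine. This way round is one of two ways in which these two partners could add; calculation alone does not settle which way such partners take in an experiment.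

The saddle point and the minima on both sides were optimised at B3LYP-D3(BJ)/def2-SVP in gas phase, and every other level here is a single point on those geometries. The saddle point has the endo shape. Two questions stay open. How high is the barrier at each level? What sign does the reaction energy take at each level? Unless something else is named, barriers are counted from the separated molecules and given in electronic energy, in the gas phase, at B3LYP-D3(BJ)/def2-SVP.

The shifts come ahead of the barriers themselves, each counted from the geometry's own level. The first of the single points comes from the functional family of that level: going from B3LYP-D3(BJ)/def2-SVP to B3LYP/6-31G(d)//B3LYP-D3(BJ)/def2-SVP, in electronic energy in the gas phase, raises the barrier, counted from the separated molecules, by 8.7 kcal/mol. Another functional comes next, in two basis sets. With the first of them, going from B3LYP-D3(BJ)/def2-SVP to M06-2X/6-31G(d)//B3LYP-D3(BJ)/def2-SVP, in electronic energy in the gas phase, raises the barrier, counted from the separated molecules, by 2.4 kcal/mol. With the second, going from B3LYP-D3(BJ)/def2-SVP to M06-2X/def2-TZVP//B3LYP-D3(BJ)/def2-SVP, in electronic energy in the gas phase, raises the barrier, counted from the separated molecules, by 8.3 kcal/mol. Two further levels remain, each with a functional of its own. For the first of these, going from B3LYP-D3(BJ)/def2-SVP to PBE0-D3(BJ)/def2-SVP//B3LYP-D3(BJ)/def2-SVP, in electronic energy in the gas phase, lowers the barrier, counted from the separated molecules, by 1.9 kcal/mol. For the last, going from B3LYP-D3(BJ)/def2-SVP to ωB97X-D/def2-TZVP//B3LYP-D3(BJ)/def2-SVP, in electronic energy in the gas phase, raises the barrier, counted from the separated molecules, by 6.9 kcal/mol.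

Now the barriers themselves, in the same order of levels. The starting point is the geometry's own level, where the calculation arrives at a barrier of 17.1 kcal/mol at B3LYP-D3(BJ)/def2-SVP in the gas phase, in electronic energy, above the separated molecules. The first single point yields a barrier of 25.8 kcal/mol at B3LYP/6-31G(d)//B3LYP-D3(BJ)/def2-SVP in the gas phase, in electronic energy, above the separated molecules. The next one places the step at a barrier of 19.5 kcal/mol at M06-2X/6-31G(d)//B3LYP-D3(BJ)/def2-SVP in the gas phase, in electronic energy, above the separated molecules. Its partner on the second basis set yields a barrier of 25.4 kcal/mol at M06-2X/def2-TZVP//B3LYP-D3(BJ)/def2-SVP in the gas phase, in electronic energy, above the separated molecules. The two remaining levels give a barrier of 15.2 kcal/mol at PBE0-D3(BJ)/def2-SVP//B3LYP-D3(BJ)/def2-SVP in the gas phase, in electronic energy, above the separated molecules and a barrier of 24.0 kcal/mol at ωB97X-D/def2-TZVP//B3LYP-D3(BJ)/def2-SVP in the gas phase, in electronic energy, above the separated molecules.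

The reaction energies come in that order too. For the two sides of the step, the geometry's own level has a reaction energy of 4.6 kcal/mol at B3LYP-D3(BJ)/def2-SVP in the gas phase, in electronic energy, between the separate, relaxed molecules of the two sides. The first single point carries a reaction energy of 12.5 kcal/mol at B3LYP/6-31G(d)//B3LYP-D3(BJ)/def2-SVP in the gas phase, in electronic energy, between the separate, relaxed molecules of the two sides. The next two levels carry a reaction energy of -3.3 kcal/mol at M06-2X/6-31G(d)//B3LYP-D3(BJ)/def2-SVP in the gas phase, in electronic energy, between the separate, relaxed molecules of the two sides and a reaction energy of 3.9 kcal/mol at M06-2X/def2-TZVP//B3LYP-D3(BJ)/def2-SVP in the gas phase, in electronic energy, between the separate, relaxed molecules of the two sides. The remaining pair carries a reaction energy of -1.3 kcal/mol at PBE0-D3(BJ)/def2-SVP//B3LYP-D3(BJ)/def2-SVP in the gas phase, in electronic energy, between the separate, relaxed molecules of the two sides and a reaction energy of 5.2 kcal/mol at ωB97X-D/def2-TZVP//B3LYP-D3(BJ)/def2-SVP in the gas phase, in electronic energy, between the separate, relaxed molecules of the two sides.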